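`C/[C:3](C(=O)O)=[CH:6]/[C:5](O)=[O:2]`

Four atoms, O2, C5, C6 and C3, form the ring in which the bonds change at the saddle point of this step. In the reactant `C/[C:3](C(=O)O)=[CH:6]/[C:5](O)=[O:2]` they make up an open chain. The carbonyl oxygen O2 is doubly bonded to C5, the carbon of one carboxylic acid group. C5 is singly bonded to C6, and C6 is doubly bonded to C3, which also carries a methyl group and the second carboxylic acid group. The chain has O2 at one end and C3 at the other, and these two ends are joined in the product `C[C:3]1(C(=O)O)[O:2][C:5](O)=[CH:6]1`. C3-O2 forms as the one new bond. Within the chain, the drawn structures show a shift of the double bonds: C3-C6 drops to a single bond, C5-C6 rises to a double bond, and C5-O2 drops to a single bond. The product as drawn is a ring of one oxygen and three carbons, with a hydroxyl group on C5 and with the methyl and acid groups both on C3. No atom leaves the molecule and no hydrogen moves.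

The saddle point and the minima on both sides of it were optimised at B3LYP-D3(BJ)/def2-SVP; each other level enters as a single point on those structures. How high is the climb from the open chain to the closing ring? How does the number move when the dispersion term is left out, and when another level takes the place of the geometry's own?

A convention comes before any energy: unless something else is named, an energy here is an electronic energy at B3LYP-D3(BJ)/def2-SVP in the gas phase, and a barrier is counted from the minimum at the reactant end of the path.

The shifts come ahead of the barriers. As for the dispersion correction, at B3LYP-D3(BJ)/def2-SVP, in electronic energy, the D3(BJ) dispersion term moves the barrier, counted from the minimum at the reactant end of the path, by 0.1 kcal/mol, which counts as about the same. The next level in the series differs in name and in basis set: set against B3LYP-D3(BJ)/def2-SVP, M06-2X/def2-TZVP//B3LYP-D3(BJ)/def2-SVP raises the barrier, counted from the minimum at the reactant end of the path, by 2.0 kcal/mol, both in electronic energy in the gas phase. For the remaining level of the series, set against B3LYP-D3(BJ)/def2-SVP, ωB97M-V/def2-TZVP//B3LYP-D3(BJ)/def2-SVP moves the barrier, counted from the minimum at the reactant end of the path, by 0.3 kcal/mol, which counts as about the same, both in electronic energy in the gas phase.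

The barriers themselves stand in the same order of levels: with the saddle point and the minima on both sides kept as optimised at B3LYP-D3(BJ)/def2-SVP, the barrier in electronic energy above the minimum at the reactant end of the path in the gas phase comes to 57.0 kcal/mol at B3LYP-D3(BJ)/def2-SVP, 57.1 kcal/mol at B3LYP/def2-SVP, 59.0 kcal/mol at M06-2X/def2-TZVP and 56.7 kcal/mol at ωB97M-V/def2-TZVP.

What remains is the energy of the closed ring relative to the open chain, taken through the same series. The geometry's own level yields a reaction energy in electronic energy between the minima at the two ends of the path at B3LYP-D3(BJ)/def2-SVP in the gas phase that comes to 40.3 kcal/mol. With the dispersion term removed, the computed result is a reaction energy in electronic energy between the minima at the two ends of the path at B3LYP/def2-SVP//B3LYP-D3(BJ)/def2-SVP in the gas phase that comes to 40.0 kcal/mol. The third level of the series returns a reaction energy in electronic energy between the minima at the two ends of the path at M06-2X/def2-TZVP//B3LYP-D3(BJ)/def2-SVP in the gas phase that comes to 36.3 kcal/mol. The series closes with a reaction energy in electronic energy between the minima at the two ends of the path at ωB97M-V/def2-TZVP//B3LYP-D3(BJ)/def2-SVP in the gas phase that comes to 36.9 kcal/mol.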